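Which bonds have to be made, and which change their order, in `O=c1o[cH:4][cH:2][cH:7][cH:3]1.COC(=O)[C:6](OC(C)=O)=[CH2:1]>>COC(=O)[C@@:6]1(OC(C)=O)[C@H:3]2C(=O)O[C@H:4]([CH:2]=[CH:7]2)[CH2:1]1`? The step drawn here, read from left to right, is a Diels-Alder reaction of a 2-pyrone with an alkene.

Two bonds form: C3-C6 and C4-C1. Each of them joins the pyrone to the alkene. Four further bonds change their order. C3-C7 drops to a single bond, C2-C4 drops to a single bond, C6-C1 drops to a single bond, and C7-C2 rises to a double bond.

Where do these atoms stand in the pyrone, `O=c1[cH:3][cH:7][cH:2][cH:4]o1`? It is a six-membered ring of five carbons and one oxygen. The ring oxygen is bonded to the carbonyl carbon and to C4. From C4 the ring runs on through C2 and C7 to C3, and C3 closes it at the carbonyl carbon. C3, C7, C2 and C4 each bear one hydrogen. C3 is thus the carbon beside the carbonyl group, and C4 the carbon beside the ring oxygen.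

What do the two alkene carbons carry in `[CH2:1]=[C:6](OC(C)=O)C(=O)OC`? C1 is a methylene end with two hydrogens. C6 bears no hydrogen: it carries a methyl ester group through the ester's carbonyl carbon and an acetoxy group through oxygen. As drawn, the end with these two groups goes to C3, and the methylene end goes to C4.

What is new in the product, `COC(=O)[C@:6]1(OC(C)=O)[CH2:1][C@H:4]2[CH:2]=[CH:7][C@@H:3]1C(=O)O2`? A six-membered carbocycle runs through C3, C6, C1, C4, C2 and C7, with its double bond at C7-C2. The carbonyl carbon and the ring oxygen of the pyrone now form a two-atom lactone bridge from C3 to C4. C6 is a quaternary carbon bearing the ester and acetoxy groups, and C1 is a ring methylene.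

On geometries from B3LYP-D3(BJ)/def2-SVP throughout: electronic energies in the gas phase, with barriers from the separated molecules. This step's barrier reads 13.6 kcal/mol at B3LYP-D3(BJ)/def2-SVP and 18.7 kcal/mol at ωB97M-V/def2-TZVP, a move by +5.1 kcal/mol. For that change the class's median is +4.8 kcal/mol over 36 steps computed alike; eight of ten lie between +3.9 kcal/mol and +6.6 kcal/mol; this step lies inside that span. Add the class's median to a barrier at B3LYP-D3(BJ)/def2-SVP: in eight of ten or more of these steps the sum lay within 1.8 kcal/mol of the barrier at ωB97M-V/def2-TZVP; on a next step of the class allow for as much. For this step the sum is 18.4 kcal/mol and the barrier at ωB97M-V/def2-TZVP 18.7 kcal/mol: 0.3 kcal/mol apart, within the allowance; without the median added the miss is 5.1 kcal/mol; this step is one of the 36 steps counted.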